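On seeing `[Cl:8][C:3][Cl:2].CC(C)(OC(F)(F)F)[C:7]#[CH:5]>>CC(C)(OC(F)(F)F)[C:7]1=[CH:5][C@:3]1([Cl:8])[Cl:2]`, the forecaster thought first of an empty orbital on C3 reaching toward the pi cloud of the triple bond between C5 and C7. The step drawn here, read from left to right, is an addition of a singlet carbene to an alkyne (a cyclopropene forms). Partner A is `[Cl:8][C:3][Cl:2]`, which bears Cl2, C3 and Cl8, and partner B is `[CH:5]#[C:7]C(C)(C)OC(F)(F)F`, which bears C5 and C7. C5 is the terminal carbon of the triple bond and carries a hydrogen. C7 is the internal carbon, joined to a tertiary carbon with two methyl groups and an oxygen, and that oxygen links on to a trifluoromethyl group. Two bonds form, C3-C5 and C3-C7, and C5-C7 drops to a double bond. The ring of the drawn product has three atoms, and both chlorines stay on the carbon that came from the carbene.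

The forecaster reasoned that the carbene would act as an electrophile. It judged that an alkyne would be a weaker donor than an alkene. The trifluoromethoxy group should also drain some density from the triple bond through its inductive pull. Both effects should make the addition somewhat slower than that of the same carbene to a simple alkene. The forecaster expected the step to stay accessible even with the entropy cost of bringing two molecules together.

The forecaster pictured a single motion in which the two new bonds would grow unevenly. It reasoned that C3 would bond first to the alkyne carbon that left positive character on the partner best able to bear it. Positive character on C7 should find support in the adjacent tertiary carbon. So the forecaster expected C3-C5 to be the shorter distance at the transition state and C3-C7 to lag behind it. The forecaster argued that two new sigma bonds for one lost pi bond would make the addition strongly exothermic. Such a release of energy should place the transition state early on the path. Both forming bonds should then still be long compared with their final lengths.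

The calculation takes over from here, and energies come first. For all that follows, the level is ωB97M-V/def2-TZVP//B3LYP-D3(BJ)/def2-SVP in the gas phase and the energies are given in free energy (harmonic, 1 atm), unless something else is named; a barrier is counted from the separated molecules. Between the two sides of the step stands a reaction energy in free energy (harmonic, 1 atm) between the separate, relaxed molecules of the two sides at ωB97M-V/def2-TZVP//B3LYP-D3(BJ)/def2-SVP in the gas phase that comes to -53.3 kcal/mol. How high is the saddle point on the way there? Keeping the structures of the saddle point and of the minima on both sides as B3LYP-D3(BJ)/def2-SVP gave them, the barrier in free energy (harmonic, 1 atm) above the separated molecules in the gas phase is 10.5 kcal/mol at B3LYP-D3(BJ)/def2-SVP, 10.9 kcal/mol at M06-2X/6-31G(d), 14.9 kcal/mol at M06-2X/def2-TZVP, 11.9 kcal/mol at PBE0-D3(BJ)/def2-TZVP and 15.7 kcal/mol at ωB97M-V/def2-TZVP. The blind forecast of 17.0 kcal/mol for the barrier in free energy (harmonic, 1 atm) above the separated molecules at ωB97M-V/def2-TZVP//B3LYP-D3(BJ)/def2-SVP in the gas phase lies 1.3 kcal/mol over the calculated value and counts as a hit.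

Each molecule has to deform on the way to the saddle point, and the two can be looked at one by one. The electronic distortion energy of partner A at B3LYP-D3(BJ)/def2-SVP in the gas phase, 0.3 kcal/mol, is smaller than that of partner B, 3.7 kcal/mol. The deformed molecules then meet with an electronic interaction energy of -5.2 kcal/mol between the two distorted partners at the transition state at B3LYP-D3(BJ)/def2-SVP in the gas phase. The orbitals of the separate molecules come next. Partner A has the HOMO of partner A at -7.1 eV at B3LYP-D3(BJ)/def2-SVP and the LUMO of partner A at -3.4 eV at B3LYP-D3(BJ)/def2-SVP. Partner B has the HOMO of partner B at -7.9 eV at B3LYP-D3(BJ)/def2-SVP and the LUMO of partner B at 0.2 eV at B3LYP-D3(BJ)/def2-SVP. Across the two molecules, the gap from the HOMO of partner B to the LUMO of partner A at B3LYP-D3(BJ)/def2-SVP, 4.5 eV, is smaller than the gap from the HOMO of partner A to the LUMO of partner B at B3LYP-D3(BJ)/def2-SVP, 7.3 eV.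

Now the geometry of the saddle point, beginning at the terminal carbon. The optimised structure has a C3-C5 distance of 2.62 Å at the transition state. The forecast of 2.25 Å for C3-C5 is 0.37 Å shorter than the calculated value. At the internal carbon the same structure shows a C3-C7 distance of 2.17 Å. The forecast of 2.70 Å for C3-C7 is 0.53 Å longer than the calculated value. Side by side, C3-C7 at the transition state, 2.17 Å, is shorter than C3-C5, 2.62 Å. The forecast that C3-C5 would be the shorter distance does not hold. For scale, the finished ring has a C3-C5 distance of 1.45 Å at the product end of the path and a C3-C7 distance of 1.46 Å.

The bonding at the saddle point can be read in the same way. Bond orders are Wiberg bond orders in the IAO basis and charges are IAO charges, at B3LYP-D3(BJ)/def2-SVP. The bond order of C3-C5 at the transition state, 0.25, and that of C3-C7, 0.27, are about the same. The bond between the alkyne carbons appears as C5-C7 with a bond order of 2.59 at the transition state. The bonds to chlorine stand as Cl8-C3 with a bond order of 1.20 and C3-Cl2 with a bond order of 1.21. How far along the path do the forming bonds stand? C3-C5 stands at 23% of its change in bond order, and C3-C7 stands at 27% of its change in bond order. The two forming bonds have made 25% of their change in bond order on average, and the calculation adds a synchronicity of 0.93 at the transition state. The blind forecast that the transition state would be early holds: the saddle point is early.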